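Two bonds are at stake in `COc1cccc(/[CH:2]=[CH:3]\[CH2:9][O:5][CH:7]=[CH2:8])c1>>COc1cccc([C@H:2]([CH2:8][CH:7]=[O:5])[CH:3]=[CH2:9])c1`: C8-C2 has to be made and O5-C9 has to be broken. Now read across the arrow. C7-O5 rises to a double bond, and C9-C3 rises to a double bond. C8-C7 drops to a single bond, and C3-C2 drops to a single bond. The methoxyphenyl ring stands on C2 on both sides of the arrow. The step drawn here, read from left to right, is a Claisen-type [3,3]-sigmatropic rearrangement of an allyl vinyl or allyl aryl ether, sulfide or amine.

Where do the structures come from? The saddle point and the minima on both sides were optimised at B3LYP-D3(BJ)/def2-SVP. At the saddle point the reacting atoms form a ring of six atoms, in a boat. Every other level you meet today is a single point on those geometries. So what do you want to know? How high is the barrier at each level? What is the reaction energy at each level? And how far does each barrier stand from the one at the geometry's own level?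

One convention for you to keep in mind: unless the sentence names something else, read every energy as electronic energy at B3LYP-D3(BJ)/def2-SVP in the gas phase and every barrier as measured from the reactant at its lowest located minimum.

Start with the geometry's own level, where the calculation gives a 35.3 kcal/mol barrier at B3LYP-D3(BJ)/def2-SVP in the gas phase, in electronic energy, above the reactant at its lowest located minimum. Next in line stands a 37.5 kcal/mol barrier at B3LYP/def2-SVP//B3LYP-D3(BJ)/def2-SVP in the gas phase, in electronic energy, above the reactant at its lowest located minimum. The next functional brings a 39.1 kcal/mol barrier at PBE0-D3(BJ)/def2-SVP//B3LYP-D3(BJ)/def2-SVP in the gas phase, in electronic energy, above the reactant at its lowest located minimum. That functional with its other basis set carries a 37.1 kcal/mol barrier at PBE0-D3(BJ)/def2-TZVP//B3LYP-D3(BJ)/def2-SVP in the gas phase, in electronic energy, above the reactant at its lowest located minimum. Two further levels remain. One of them yields a 42.2 kcal/mol barrier at M06-2X/6-311+G(d,p)//B3LYP-D3(BJ)/def2-SVP in the gas phase, in electronic energy, above the reactant at its lowest located minimum. The other yields a 41.8 kcal/mol barrier at ωB97M-V/def2-TZVP//B3LYP-D3(BJ)/def2-SVP in the gas phase, in electronic energy, above the reactant at its lowest located minimum.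

Now the reaction energy, with the levels in the same order. You start from a -11.5 kcal/mol reaction energy at B3LYP-D3(BJ)/def2-SVP in the gas phase, in electronic energy, between the reactant and the product, each at its lowest located minimum, and beside it stands a -11.0 kcal/mol reaction energy at B3LYP/def2-SVP//B3LYP-D3(BJ)/def2-SVP in the gas phase, in electronic energy, between the reactant and the product, each at its lowest located minimum. The next functional brings a -12.8 kcal/mol reaction energy at PBE0-D3(BJ)/def2-SVP//B3LYP-D3(BJ)/def2-SVP in the gas phase, in electronic energy, between the reactant and the product, each at its lowest located minimum, and its other basis set brings a -12.6 kcal/mol reaction energy at PBE0-D3(BJ)/def2-TZVP//B3LYP-D3(BJ)/def2-SVP in the gas phase, in electronic energy, between the reactant and the product, each at its lowest located minimum. The remaining two levels give a -12.4 kcal/mol reaction energy at M06-2X/6-311+G(d,p)//B3LYP-D3(BJ)/def2-SVP in the gas phase, in electronic energy, between the reactant and the product, each at its lowest located minimum and a -13.9 kcal/mol reaction energy at ωB97M-V/def2-TZVP//B3LYP-D3(BJ)/def2-SVP in the gas phase, in electronic energy, between the reactant and the product, each at its lowest located minimum.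

What about the shifts? Begin with the dispersion term: at B3LYP-D3(BJ)/def2-SVP, in electronic energy, the D3(BJ) dispersion term lowers the barrier, counted from the reactant at its lowest located minimum, by 2.2 kcal/mol. For the next functional, with B3LYP-D3(BJ)/def2-SVP as the reference, PBE0-D3(BJ)/def2-SVP//B3LYP-D3(BJ)/def2-SVP gives a barrier, counted from the reactant at its lowest located minimum, that is 3.8 kcal/mol higher, in electronic energy in the gas phase. For its other basis set, with B3LYP-D3(BJ)/def2-SVP as the reference, PBE0-D3(BJ)/def2-TZVP//B3LYP-D3(BJ)/def2-SVP gives a barrier, counted from the reactant at its lowest located minimum, that is 1.8 kcal/mol higher, in electronic energy in the gas phase. Of the remaining two levels, take this one now: with B3LYP-D3(BJ)/def2-SVP as the reference, M06-2X/6-311+G(d,p)//B3LYP-D3(BJ)/def2-SVP gives a barrier, counted from the reactant at its lowest located minimum, that is 6.9 kcal/mol higher, in electronic energy in the gas phase. And finally, with B3LYP-D3(BJ)/def2-SVP as the reference, ωB97M-V/def2-TZVP//B3LYP-D3(BJ)/def2-SVP gives a barrier, counted from the reactant at its lowest located minimum, that is 6.5 kcal/mol higher, in electronic energy in the gas phase.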